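Let us start with what the drawing gives us: `COC(=O)C[N:6]=[N+:7]=[N-:5].c1cc([C:1]#[CH:8])ccn1>>COC(=O)C[n:6]1[n:7][n:5][c:1](-c2ccncc2)[cH:8]1`. In the azide, N6 carries a methylene group, and that methylene carries the methyl ester group. N7 stands in the middle of the azide and N5 stands at its end. In the alkyne, C1 carries a pyridine ring, joined through the ring carbon opposite the ring nitrogen, and C8 carries a hydrogen. Two bonds form, N6-C8 and N5-C1. Each end of the azide therefore finds one carbon of the alkyne: the nitrogen with the methylene meets the carbon with the hydrogen, and the terminal nitrogen meets the carbon with the pyridine ring. The product carries a five-membered ring.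

The step drawn here, read from left to right, is a 1,3-dipolar cycloaddition of an azide to an alkyne.

Now we ask the plain questions. How high is the barrier of this step? What do we mean by the barrier, when one saddle point can be quoted as several numbers? How far does the number move with the kind of energy, with the level, and with a continuum solvent?

We need a reference point, and here it is: barriers are counted from the separated molecules; unless something else is named they are given in electronic energy, in the gas phase, at ωB97M-V/def2-TZVP//B3LYP-D3(BJ)/def2-SVP. On that footing the saddle point stands at a barrier of 19.3 kcal/mol in electronic energy above the separated molecules at ωB97M-V/def2-TZVP//B3LYP-D3(BJ)/def2-SVP in the gas phase.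

Let us walk along the kinds of energy. With the zero-point term included, we come to a barrier of 19.8 kcal/mol in electronic energy with zero-point energy above the separated molecules at ωB97M-V/def2-TZVP//B3LYP-D3(BJ)/def2-SVP in the gas phase. Enthalpy is the next stop, with a barrier of 19.6 kcal/mol in enthalpy above the separated molecules at ωB97M-V/def2-TZVP//B3LYP-D3(BJ)/def2-SVP in the gas phase.

The free energy of activation is the gap in Gibbs energy between the saddle point and the reactants in their standard state.

The harmonic treatment of the vibrations brings us to a barrier of 30.9 kcal/mol in free energy (harmonic, 1 atm) above the separated molecules at ωB97M-V/def2-TZVP//B3LYP-D3(BJ)/def2-SVP in the gas phase. With the low modes treated apart, the figure is a barrier of 32.7 kcal/mol in free energy (low modes after Grimme, 1 atm) above the separated molecules at ωB97M-V/def2-TZVP//B3LYP-D3(BJ)/def2-SVP in the gas phase. Now we change the standard state, and the harmonic treatment gives a barrier of 29.0 kcal/mol in free energy (harmonic, 1 M) above the separated molecules at ωB97M-V/def2-TZVP//B3LYP-D3(BJ)/def2-SVP in the gas phase. The treatment of the low modes gives a barrier of 30.8 kcal/mol in free energy (low modes after Grimme, 1 M) above the separated molecules at ωB97M-V/def2-TZVP//B3LYP-D3(BJ)/def2-SVP in the gas phase.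

Next we keep the geometries and change the level. On the geometries optimised at B3LYP-D3(BJ)/def2-SVP, the saddle point's and those of the minima on both sides, the barrier in electronic energy above the separated molecules in the gas phase comes to 14.0 kcal/mol at B3LYP-D3(BJ)/def2-SVP, 17.7 kcal/mol at B3LYP-D3(BJ)/def2-TZVP, 19.5 kcal/mol at ωB97X-D/6-311+G(d,p), 21.7 kcal/mol at ωB97X-D/def2-TZVP and 19.3 kcal/mol at ωB97M-V/def2-TZVP. Taking the shifts in turn, set against B3LYP-D3(BJ)/def2-SVP, B3LYP-D3(BJ)/def2-TZVP//B3LYP-D3(BJ)/def2-SVP raises the barrier, counted from the separated molecules, by 3.7 kcal/mol, both in electronic energy in the gas phase. Likewise, set against B3LYP-D3(BJ)/def2-SVP, ωB97X-D/6-311+G(d,p)//B3LYP-D3(BJ)/def2-SVP raises the barrier, counted from the separated molecules, by 5.5 kcal/mol, both in electronic energy in the gas phase. And set against B3LYP-D3(BJ)/def2-SVP, ωB97X-D/def2-TZVP//B3LYP-D3(BJ)/def2-SVP raises the barrier, counted from the separated molecules, by 7.7 kcal/mol, both in electronic energy in the gas phase.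

Now the continuum models enter. Going from the gas phase to a conductor-like polarizable continuum model of acetonitrile at B3LYP-D3(BJ)/def2-SVP, in electronic energy, moves the barrier, counted from the separated molecules, by 0.6 kcal/mol, which counts as about the same. The second model of that solvent comes next: going from the gas phase to the SMD (solvation model based on density) continuum model of acetonitrile at B3LYP-D3(BJ)/def2-SVP, in electronic energy, moves the barrier, counted from the separated molecules, by 0.6 kcal/mol, which counts as about the same. Turning to the other solvent, going from the gas phase to a conductor-like polarizable continuum model of toluene at B3LYP-D3(BJ)/def2-SVP, in electronic energy, moves the barrier, counted from the separated molecules, by 0.4 kcal/mol, which counts as about the same. Its second model completes the set: going from the gas phase to the SMD (solvation model based on density) continuum model of toluene at B3LYP-D3(BJ)/def2-SVP, in electronic energy, moves the barrier, counted from the separated molecules, by 0.7 kcal/mol, which counts as about the same.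

Where does the step lead? The step has a -70.1 kcal/mol reaction energy in electronic energy between the minima at the two ends of the path at B3LYP-D3(BJ)/def2-SVP in the gas phase. It has a -72.0 kcal/mol reaction energy in electronic energy between the minima at the two ends of the path at ωB97M-V/def2-TZVP//B3LYP-D3(BJ)/def2-SVP in the gas phase.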